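Bonds to make in `C/[N:1]=[N+:9](\C)[N-:3]C(=O)C(F)(F)F.C[C:5]#[C:8]CC#N>>C[N:1]1[N:9](C)[N:3](C(=O)C(F)(F)F)[C:5](C)=[C:8]1CC#N`: N1-C8 and N3-C5. As drawn, from left to right, this step is a 1,3-dipolar cycloaddition of an azimine to an alkyne.

The azimine is a chain of three nitrogens, N1, N9 and N3. N1 carries a methyl group and is drawn double-bonded to N9. N9 carries another methyl group and the formal positive charge. N3 carries the formal negative charge and a trifluoroacetyl group, whose carbonyl carbon is the atom joined to N3. The alkyne is internal: C5 carries a methyl group, and C8 carries a methylene that bears a cyano group. In the new bonds, the methyl-bearing end nitrogen meets the carbon with the cyanomethyl arm, and the acylated nitrogen meets the methyl-bearing carbon. No bond is drawn as breaking. N1-N9 drops to a single bond, and C8-C5, triple in the alkyne, is drawn double in the product. The product carries no formal charge on any atom. Its ring has five atoms, N1, N9, N3, C5 and C8, with three adjacent nitrogens and one carbon-carbon double bond.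

Every structure stays as optimised in the gas phase; a solvent model changes the energy alone; as its zero a barrier has the separated molecules; the level is B3LYP-D3(BJ)/def2-SVP throughout, and the kind of energy is electronic. For this step a barrier of 4.6 kcal/mol in the gas phase stands beside one of 8.6 kcal/mol in a conductor-like polarizable continuum model of toluene, a shift of +4.0 kcal/mol with the change of medium. With 406 steps of this class counted, the same change of medium shifts the barrier by +2.0 kcal/mol in the median, and by +0.8 kcal/mol to +3.3 kcal/mol in eight of ten; this step belongs to those counted and lies above that span. If a further step of this class is in question, its barrier in the gas phase plus 2.0 kcal/mol stands for the one in the conductor-like model of toluene, in most cases within 1.3 kcal/mol, the span's greatest distance from the median; no error of a continuum model is in that margin, only the spread of the shift; more than half of the median shift is margin here (1.3 kcal/mol of 2.0 kcal/mol): the direction carries to a further step, the size much less so. Worked through for this step, 4.6 kcal/mol plus 2.0 kcal/mol equals 6.6 kcal/mol; the barrier computed in the conductor-like model of toluene is 8.6 kcal/mol; the two lie 2.0 kcal/mol apart, outside the margin; without the 2.0 kcal/mol of the rule the gap is 4.0 kcal/mol.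

How often such an estimate holds was counted on some computed cases of the class; for further cases it may hold less often.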